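`CC[C:8](=[O:6])/[CH:9]=[CH:5]\[O:2][C:3](C)=O>>CC/[C:8]([O:6][C:3](C)=O)=[CH:9]/[CH:5]=[O:2]`

`C[C:3](=O)[O:2]/[CH:5]=[CH:9]\[C:8](c1ccncc1)=[O:6]>>C[C:3](=O)[O:6]/[C:8](c1ccncc1)=[CH:9]\[CH:5]=[O:2]`

As drawn, from left to right, either reaction is a 1,5-shift of an acyl group between the two oxygens of an enol ester of a 1,3-dicarbonyl compound.

Both reactions share one core: a chain of three carbons, C8, C9 and C5, with a ketone at C8, whose oxygen is O6, a carbon-carbon double bond between C9 and C5, and an acetate held on C5 through O2. The acetyl carbon, C3, keeps its methyl group and its own carbonyl oxygen from start to finish. In the ethyl member and in the 4-pyridyl member alike, O6-C3 forms and O2-C3 breaks, which hands the acetyl group from O2 to O6. Along the chain, C8-C9 rises to a double bond, C5-O2 rises to a double bond, O6-C8 drops to a single bond and C9-C5 drops to a single bond. The one group that differs sits on C8: a plain ethyl group in the ethyl member, and in the 4-pyridyl member a pyridine ring bonded through the carbon opposite its nitrogen. C8 neither takes on nor gives up a neighbour, and the group stands one atom away from O6, the oxygen that receives the acetyl group. Each product is an aldehyde at C5, with the acetate now on C8 through O6, beside the ethyl or 4-pyridyl group.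

The level and the medium stay the same throughout: B3LYP-D3(BJ)/def2-SVP, in the gas phase; both members' barriers are counted from the reactant at its lowest located minimum; the geometries come from B3LYP-D3(BJ)/def2-SVP for both kinds of energy, the harmonic frequencies from the same level; two barriers that lie 1.0 kcal/mol or less apart count as too close to call; 298.15 K and 1 atm, ideal gas, are the conditions of the free energies. The barriers in electronic energy are 15.5 kcal/mol for the ethyl member and 13.5 kcal/mol for the 4-pyridyl member: the two lie 2.0 kcal/mol apart, and the 4-pyridyl member has the lower barrier. In free energy the calculation gives 16.6 kcal/mol for the ethyl member and 15.2 kcal/mol for the 4-pyridyl member: the two lie 1.4 kcal/mol apart, and the 4-pyridyl member has the lower barrier. Going from electronic energy to free energy, the barrier of the ethyl member moves by +1.1 kcal/mol, that of the 4-pyridyl member by +1.7 kcal/mol; taken as the 4-pyridyl member's barrier less the ethyl member's, the gap is -2.0 kcal/mol in electronic energy and -1.4 kcal/mol in free energy, a move of 0.6 kcal/mol. Across 311 counted pairs of 235 reactions in this class, barriers move by 0.6 kcal/mol in the median, gaps by 0.4 kcal/mol, each taken without its sign; in eight of ten pairs the gap moves by 0.7 kcal/mol at most; the order that is called in electronic energy, in 175 pairs, stands in free energy in 148, is turned round in none and is too close to call in 27; this pair is one of those counted. If a further pair of this class is in question, what the gap is in electronic energy serves as the estimate in free energy, and eight of ten stay within 0.7 kcal/mol of that; a barrier by itself moves by 0.6 kcal/mol in the median, more than a gap (0.4 kcal/mol) but less than twice as far; what is counted is what the change of the kind of energy does to a pair's gap, not the error of the harmonic treatment. This pair's own move of the gap, 0.6 kcal/mol, lies within the 0.7 kcal/mol that covers eight cases of ten; the order of the two holds, with the 4-pyridyl member the lower in electronic energy as in free energy.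

How often such an estimate holds was counted on some computed cases of the class; for further cases it may hold less often.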